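Start with the groups in the drawing: `C=CC[N:4]=[N+:9]=[N-:6].COCC[C:1]#[CH:3]>>C=CC[n:4]1[n:9][n:6][c:1](CCOC)[cH:3]1`. An allyl group sits on N4, the azide nitrogen bonded to carbon: a methylene carbon links N4 to a vinyl end. N9 is the middle nitrogen of the azide and carries the formal plus charge. N6 is the terminal nitrogen, with the formal minus charge and no group on it. The other molecule is a terminal alkyne. C3 is the end of its triple bond and carries one hydrogen. C1 is the inner alkyne carbon and carries a chain of two methylene carbons ending in a methoxy group. The two end nitrogens of the azide reach the two alkyne carbons. N4 forms a new bond to C3, and N6 forms a new bond to C1. N6, bare in the azide, ends up bound to the carbon with the ether chain, while the allyl-bearing N4 ends up bound to the carbon with the hydrogen. The alkyne's triple bond is gone, and the product holds a new ring of five atoms, three nitrogens and two carbons.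

We have computed 37 reactions of this reaction's class ourselves and counted them into a card (the numbers of one class's reactions, counted together); as drawn, each of them is a 1,3-dipolar cycloaddition of an azide to an alkyne; without exception they pair an azide with a terminal alkyne; for each the path counted is the one that bonds the substituted carbon of the alkyne to the terminal nitrogen of the azide. Among the card's reactions the group on the azide's nitrogen and the group on the methylene carbon beside a terminal triple bond change; that is all in which they differ as drawn. All energies here are electronic, at ωB97M-V/def2-TZVP//B3LYP-D3(BJ)/def2-SVP in the gas phase, and a barrier is measured from the separated molecules. Half of the card's barriers lie under 19.4 kcal/mol, half over it; the middle eight tenths reach from 17.6 kcal/mol to 20.5 kcal/mol. As an estimate for a member left out, the median of the others has a mean absolute error of 0.8 kcal/mol; for 89% of the members it lies within two kcal/mol. The other members' median gives this reaction 19.4 kcal/mol. Computed for this reaction itself, the barrier is 20.8 kcal/mol. The range of eight in ten of the card's barriers has this one over its upper end. The estimate stands 1.4 kcal/mol too low, which is larger than the 0.8 kcal/mol that the card errs by on the mean. At the saddle point, in eight of ten of the card's reactions N4-C3 measures between 2.15 Å and 2.21 Å; the card's estimate is 2.18 Å, the calculated length 2.18 Å; in eight of ten of the card's reactions N6-C1 measures between 2.17 Å and 2.24 Å; the card's estimate is 2.20 Å, the calculated length 2.20 Å. Estimate and calculation alike have the two forming bonds equally long to within 0.03 Å.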